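In the reactant `CC(C)(O)[N:6](C)[O:9][CH3:7]` the nitrogen N6 carries three substituents: a methyl group, a quaternary carbon that bears two methyl groups and a hydroxyl group, and the oxygen O9. O9 in turn holds the methyl carbon C7, so that C7 and N6 are separated by a single atom. In the product `CC(C)(O)[N+:6](C)([O-:9])[CH3:7]` the same methyl carbon is bonded to nitrogen. N6 now has four substituents and a formal positive charge, and O9, bonded to N6 alone, has a formal negative charge. The nitrogen-oxygen bond is drawn single on both sides of the equation, and the carbinol carbon with its hydroxyl group appears unchanged.

The whole reaction `CC(C)(O)[N:6](C)[O:9][CH3:7]>>CC(C)(O)[N+:6](C)([O-:9])[CH3:7]` therefore comes down to two events at one carbon. C7-O9 breaks. C7-N6 forms. The methyl group migrates from one atom to its direct neighbour, and C7, O9 and N6 are the three atoms to watch on the way.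

Several things are left open by the drawing. How long are the two bonds to C7 at successive points of the migration? Where on the path does the transition state lie? Does the change take place in one stage or in several? How high is the barrier?

Two conventions are needed to follow the path. For the bonding, by bond order is meant the Wiberg bond order in the IAO basis, by charge the IAO charge. For the energetics, energies are given in electronic energy at B3LYP-D3(BJ)/def2-SVP in the gas phase, unless something else is named, and a barrier is counted from the minimum at the reactant end of the path.

The place to look at is the methyl carbon between its two partners, with the distance to oxygen and the distance to nitrogen read side by side. In the computed path, 24% into the stretch of the path in which the bonds change, the electronic energy at B3LYP-D3(BJ)/def2-SVP in the gas phase stands at 54.3 kcal/mol above the minimum at the reactant end of the path; C7-N6 is 1.94 Å long (bond order 0.11), C7-O9 is 1.68 Å long (0.84).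

The next thing to look for is the top of the profile and the position of C7 there. According to the calculation, the transition state comes at 65% of the stretch of the path in which the bonds change. As to its character, judged by how far the bond changes have come, the transition state is central. On the question of stages, along the path the bonds change in one stage.

The progress of each bond can also be located on its own scale. For the bond to oxygen, C7-O9 is half changed at 56% of the stretch of the path in which the bonds change. For the bond to nitrogen, C7-N6 is half changed at 61% of that stretch.

Beyond the top, attention goes to the end of the stretch, where the methyl carbon is again examined against both heteroatoms. There, 97% into the stretch of the path in which the bonds change, the electronic energy at B3LYP-D3(BJ)/def2-SVP in the gas phase stands at 61.7 kcal/mol above the minimum at the reactant end of the path; C7-N6 is 1.67 Å long (bond order 0.85), C7-O9 is 1.98 Å long (0.09).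

What remains is the height of the climb for this methyl migration. The path's own profile yields a barrier in electronic energy above the minimum at the reactant end of the path at B3LYP-D3(BJ)/def2-SVP in the gas phase that comes to 74.6 kcal/mol. A single-point evaluation on the same geometries leads to a barrier in electronic energy above the minimum at the reactant end of the path at ωB97M-V/def2-TZVP//B3LYP-D3(BJ)/def2-SVP in the gas phase that comes to 73.5 kcal/mol.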